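`O=C(O)c1c[c:10]([CH3:4])[n:7](-[c:6]2[cH:1]c(Cl)c(Cl)c[c:9]2[CH3:3])[c:8]1C(F)(F)[F:5]`

The drawing opens at a carboxylic acid on a five-membered pyrrole ring, and the next ring atom, C8, leads to the ring nitrogen N7, with C10 on the far side of N7. From N7 a single bond runs to C6 of a benzene ring, which holds chlorine atoms on adjacent carbons at its far edge. That bond, N7-C6, is the moving part. What happens here is a biaryl-type turn through the plane. Of the four atoms beside the axis, C10 bears a methyl group, C8 bears a trifluoromethyl group, C9 bears a methyl group and C1 bears a hydrogen. OrbMol v2 (a neural network potential) provided energies and structures.

The forecaster, given only the drawing and the motion, began from the flanking groups and set the chlorine atoms aside as remote, acting only through minor electronic effects. Conjugation across the bond looked weak, because the nitrogen lone pair was already committed to the pyrrole ring, so sterics were taken to hold the rings almost perpendicular at the start, a little short of square given the unequal flanking groups. The passage in question was judged the harder kind, with the bulky trifluoromethyl group forced past the aryl methyl on one edge, while the pyrrole methyl passed the hydrogen on C1 at a moderate penalty. The forecaster reasoned that the carboxylic acid buttressed the trifluoromethyl group and restricted its retreat. Relief was sought in the five-membered ring, whose wide exterior angles splay substituents apart, and in bending bonds, puckering rings and rotation of the trifluoromethyl group to present a favourable face. These factors were taken to keep the barrier below that of a comparable six-membered biaryl, though it was still judged high enough for stable atropisomers.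

The potential was built to copy ωB97M-V in def2-TZVPD. The computed path runs from the form it leaves, over the transition state, to the form it reaches, and both ends are drawn alike. At the saddle point C10 faces C1 and C8 faces C9. The angle between the two ring planes goes from about 85° in the form it leaves to 17° at the transition state and to about 80° in the form it reaches. For the twist at the start the guess, 85°, equals what was computed. The torsion C10-N7-C6-C9 is 178° at the transition state. Where C10 passes C1, H4···H1 closes to 1.92 Å in the transition state; where C8 passes C9, F5···H3 closes to 2.16 Å at the transition state. The angle C10-N7-C6 is 122° in the form it leaves, 120° at the saddle point and 122° in the form it reaches. N7-C6 comes to 1.46 Å in the transition structure, against 1.43 Å in the form it leaves and 1.43 Å in the form it reaches. Barriers start from the starting form, as gas-phase electronic energy. The passage carries a 37.5 kcal/mol barrier. The path was followed from one starting conformer. The end lies at 0.1 kcal/mol against the start, which counts as level. For the barrier the forecast stood at 32.0 kcal/mol, 5.5 kcal/mol too low. Only this passage was computed, not the one that brings C10 past C9.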